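On seeing the structures, the forecaster reasoned that the formyl hydrogen would shift to the vinylic carbon while the nitrogen would let go of that carbon and close onto the formyl carbon. The forecaster thought that one product would be an ordinary alkene and that the other would be a three-membered ring that the acyl carbon should resist. The forecaster argued that the reactant should be well off by contrast, since its nitrogen lone pair was thought to conjugate with the alkene. A demanding barrier was therefore expected, because the transition state should pay for the small ring while a formyl carbon-hydrogen bond and a conjugated carbon-nitrogen bond would have to break. The forecaster concluded that the transition state would be late, that the bond from the formyl carbon to hydrogen should be considerably stretched there, and that the new bond from nitrogen to the formyl carbon should be shortened from its non-bonded separation but not yet at the length of the finished ring.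

What can be read off the drawing is the following. The reactant is `C=[C:2](C)[NH:7]O[CH:4]=O`, and the products are propene, `C=[CH:2]C`, and the three-membered ring `O=[C:4]1O[NH:7]1`. Four bonds change between the two sides. C2-H4 forms and N7-C4 forms. C4-H4 breaks and N7-C2 breaks. The four reacting atoms, C2, H4, C4 and N7, make up a ring of four atoms at the transition state.

The geometry of the saddle point comes next. The calculation gives 1.55 Å for C2-H4 and 1.51 Å for N7-C4 and 1.24 Å for C4-H4 and 2.08 Å for N7-C2 at the transition state. For a view that goes beyond distances a convention is needed: bond orders are Wiberg bond orders in the IAO basis and charges are IAO charges, at B3LYP-D3(BJ)/def2-SVP on the data set's geometries. On the two forming bonds, the bond order of N7-C4 at the transition state, 0.75, is larger than that of C2-H4, 0.30. On the two breaking bonds, the bond order of N7-C2 at the transition state, 0.35, is smaller than that of C4-H4, 0.58. Expressed as shares of each bond's change, N7-C4 has made 75% of its change in bond order at the transition state, and N7-C2 has made 68% of its change in bond order. For the two bonds to hydrogen, C2-H4 has made 32% of its change in bond order, and C4-H4 has made 35% of its change in bond order. The calculation also finds that at the transition state, C4-H4 and C2-H4 are about equally far along. Over the whole set, the four forming and breaking bonds have made 52% of their change in bond order on average at the transition state, and the calculation assigns a synchronicity of 0.76 at the transition state. The charges at the same geometry show C4 with a charge of 0.46 e at the transition state and N7 with a charge of -0.25 e, and the migrating hydrogen appears as H4 with a charge of 0.08 e.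

With the geometry described, the question is how high the saddle point stands. A word on the convention: what follows is electronic energy at B3LYP-D3/TZVP in the gas phase wherever nothing else is named, with each barrier counted from the reactant as the data set optimised it on its own. The RGD1 data set reports no path followed from this saddle point at a DFT level; it assigned the saddle point to this reaction with a trained classifier; the energies, at B3LYP-D3/TZVP, are the set's own, and the bond orders and charges are ours, at B3LYP-D3(BJ)/def2-SVP on the set's geometries. The calculation gives a barrier in electronic energy at B3LYP-D3/TZVP in the gas phase (above the reactant as the data set optimised it on its own) that comes to 110.0 kcal/mol. For the balance between the two sides it gives a reaction energy of 34.7 kcal/mol in electronic energy at B3LYP-D3/TZVP in the gas phase (between the molecules of the two sides, each as the data set optimised it on its own). For the back reaction, propene and the three-membered ring face a reverse barrier in electronic energy at B3LYP-D3/TZVP in the gas phase (above the separate products, each as the data set optimised it on its own) that comes to 75.4 kcal/mol.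

The items of the forecast can now be taken one at a time. On the barrier: the blind forecast of 58.0 kcal/mol for the barrier in electronic energy at B3LYP-D3/TZVP in the gas phase (above the reactant as the data set optimised it on its own) lies 52.0 kcal/mol under the calculated value. On the position of the saddle point: the blind forecast that the transition state would be late does not hold: the transition state is central. On the bond that closes the small ring: the blind forecast of 1.92 Å for N7-C4 at the transition state is 0.41 Å longer than the calculated value. On the formyl bond to hydrogen: the forecast of 1.42 Å for C4-H4 is 0.18 Å longer than the calculated value.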